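In the pyridine `CC(=O)c1cc(C)c[n:8]c1`, the two ring carbons next to N8 bear hydrogen, and the acetyl and methyl groups stand on the two ring carbons meta to N8. In the peracid `C[C:1](=[O:9])[O:6][OH:5]`, O5 carries H5 and is joined through O6 to C1, which holds O9 by a double bond. The whole step reads `CC(=O)c1cc(C)c[n:8]c1.C[C:1](=[O:9])[O:6][OH:5]>>CC(=O)c1cc(C)c[n+:8]([O-:5])c1.C[C:1]([OH:9])=[O:6]`. As drawn, from left to right, this step is an oxidation of a pyridine at nitrogen to its N-oxide by a peracid. As drawn, N8-O5 and H5-O9 form, O5-H5 and O5-O6 break, C1-O9 drops to a single bond and O6-C1 rises to a double bond.

The forecaster pictured one concerted move in which N8 would attack O5 along the axis of the peroxide bond and H5 would pass to O9. The forecaster reasoned that the nucleophilicity of N8 would govern the rate. The forecaster judged the methyl group weakly donating and the acetyl group withdrawing. The forecaster concluded that N8 would be a somewhat poorer nucleophile than the nitrogen of plain pyridine, so the barrier should sit a little above that of the unsubstituted parent. The forecaster also expected a strongly exothermic step. The forecaster reasoned that a weak oxygen-oxygen single bond would be traded for a strong nitrogen-oxygen bond stabilised by the positive charge on the ring nitrogen. The acetyl group was thought to trim that exothermicity marginally.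

Energies are given in electronic energy at ωB97M-V/def2-TZVP//B3LYP-D3(BJ)/def2-SVP in the gas phase and a barrier is counted from the separated molecules, unless something else is named. For this saddle point the calculation finds a barrier of 23.1 kcal/mol above the separated molecules, in electronic energy at ωB97M-V/def2-TZVP//B3LYP-D3(BJ)/def2-SVP in the gas phase. On the height of the climb, the blind forecast of 18.0 kcal/mol for the barrier in electronic energy above the separated molecules at ωB97M-V/def2-TZVP//B3LYP-D3(BJ)/def2-SVP in the gas phase lies 5.1 kcal/mol under the calculated value.

Zero-point energy is the vibrational energy that a molecule keeps even in its lowest vibrational state. With that term the count stands at a barrier of 22.8 kcal/mol above the separated molecules, in electronic energy with zero-point energy at ωB97M-V/def2-TZVP//B3LYP-D3(BJ)/def2-SVP in the gas phase. Next in the series comes a barrier of 22.9 kcal/mol above the separated molecules, in enthalpy at ωB97M-V/def2-TZVP//B3LYP-D3(BJ)/def2-SVP in the gas phase. The free energy brings a barrier of 33.3 kcal/mol above the separated molecules, in free energy (harmonic, 1 atm) at ωB97M-V/def2-TZVP//B3LYP-D3(BJ)/def2-SVP in the gas phase. The treatment of the low modes gives a barrier of 35.2 kcal/mol above the separated molecules, in free energy (low modes after Grimme, 1 atm) at ωB97M-V/def2-TZVP//B3LYP-D3(BJ)/def2-SVP in the gas phase. With the standard state changed, the harmonic treatment yields a barrier of 31.4 kcal/mol above the separated molecules, in free energy (harmonic, 1 M) at ωB97M-V/def2-TZVP//B3LYP-D3(BJ)/def2-SVP in the gas phase. The low-mode treatment at that standard state yields a barrier of 33.3 kcal/mol above the separated molecules, in free energy (low modes after Grimme, 1 M) at ωB97M-V/def2-TZVP//B3LYP-D3(BJ)/def2-SVP in the gas phase.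

Every barrier up to here starts from the separated molecules. The reactant end of the path is a minimum of its own, and from it the calculation counts a barrier of 31.8 kcal/mol above the complex of the two partners, in electronic energy at ωB97M-V/def2-TZVP//B3LYP-D3(BJ)/def2-SVP in the gas phase. The same start gives a barrier of 30.9 kcal/mol above the complex of the two partners, in free energy (harmonic, 1 atm) at ωB97M-V/def2-TZVP//B3LYP-D3(BJ)/def2-SVP in the gas phase. With the low modes treated after Grimme, the count from there is a barrier of 30.7 kcal/mol above the complex of the two partners, in free energy (low modes after Grimme, 1 atm) at ωB97M-V/def2-TZVP//B3LYP-D3(BJ)/def2-SVP in the gas phase. Counted from the complex of the two partners the barrier in electronic energy at B3LYP-D3(BJ)/def2-SVP in the gas phase is 13.5 kcal/mol higher than counted from the separated molecules. Keep basis-set superposition in mind: with a double-zeta basis, partners that sit close use each other's basis functions, so the complex and the saddle point both come out a few kcal/mol too low relative to the separated molecules.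

The path closes with a reaction energy of -26.7 kcal/mol between the minima at the two ends of the path, in electronic energy at ωB97M-V/def2-TZVP//B3LYP-D3(BJ)/def2-SVP in the gas phase. The same minima show a reaction energy of -29.1 kcal/mol between the minima at the two ends of the path, in electronic energy at B3LYP-D3(BJ)/def2-SVP in the gas phase. The product molecules show a reaction energy of -20.9 kcal/mol between the separate, relaxed molecules of the two sides, in electronic energy at ωB97M-V/def2-TZVP//B3LYP-D3(BJ)/def2-SVP in the gas phase. The blind forecast of -40.0 kcal/mol for the reaction energy in electronic energy between the separate, relaxed molecules of the two sides at ωB97M-V/def2-TZVP//B3LYP-D3(BJ)/def2-SVP in the gas phase lies 19.1 kcal/mol under the calculated value.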